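`C[C:4]1=[CH:6][CH:2]=[C:3](c2ccoc2)[CH2:7][CH2:13]1.[CH2:11]=[CH2:12]`

Good morning, everyone; today you watch one position on a ring. That position is C3, and five groups are tried there: a 3-furyl group, a cyclopropyl group, a nitro group, a 2-furyl group and a trifluoromethyl group. Take the 3-furyl member as your drawing: `C[C:4]1=[CH:6][CH:2]=[C:3](c2ccoc2)[CH2:7][CH2:13]1.[CH2:11]=[CH2:12]>>C[c:4]1[cH:6][cH:2][c:3](-c2ccoc2)[cH:7][cH:13]1.[CH3:11][CH3:12]`.

What stands on the left? The ring molecule `C[C:4]1=[CH:6][CH:2]=[C:3](c2ccoc2)[CH2:7][CH2:13]1` and ethene, `[CH2:11]=[CH2:12]`. The ring has six carbon atoms, with a methyl group on C4 and the varied group on C3. Two neighbouring ring carbons, C7 and C13, each carry hydrogen that can leave. Which bonds must change? Two bonds break, H7-C7 and C13-H13, and two form, H7-C11 and H13-C12. Each ethene carbon takes up one hydrogen from the ring, in the same step. C11-C12 drops to a single bond and gives ethane, `CC`. C7-C13 gains double-bond character, and the ring ends as a benzene ring, `Cc1ccc(-c2ccoc2)cc1`.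

All five members share this. Where does the difference sit? C3 stands next to C7, the carbon that gives up H7, and opposite C4 in the ring. C13, the carbon that gives up H13, stands next to C4, the carbon with the methyl group.

Now sort the members as drawn. Three of them carry a ring on C3. The 2-furyl member, `C[C:4]1=[CH:6][CH:2]=[C:3](c2ccco2)[CH2:7][CH2:13]1`, and the 3-furyl member have a five-membered ring with one oxygen atom. In the 2-furyl group, C3 is joined to the ring carbon next to that oxygen; in the 3-furyl group, it is joined to the carbon one place further along. The cyclopropyl member, `C[C:4]1=[CH:6][CH:2]=[C:3](C2CC2)[CH2:7][CH2:13]1`, has a three-membered ring of carbon atoms. Two members carry no ring there. The nitro member, `C[C:4]1=[CH:6][CH:2]=[C:3]([N+](=O)[O-])[CH2:7][CH2:13]1`, binds C3 through nitrogen, with a formal positive charge on that nitrogen and a formal negative charge on one oxygen. The trifluoromethyl member, `C[C:4]1=[CH:6][CH:2]=[C:3](C(F)(F)F)[CH2:7][CH2:13]1`, binds C3 through a carbon bearing three fluorine atoms. You can therefore also sort by the atom on C3: carbon in four members, nitrogen in one.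

That leaves three open questions for you. How high is each barrier? What happens to the reaction energy from member to member? And what do the reacting bonds look like at the transition state?

One convention now: unless the sentence names something else, read every energy as electronic energy at ωB97M-V/def2-TZVP on geometries from B3LYP-D3(BJ)/def2-SVP in the gas phase and every barrier as measured from the complex of the two partners. Start with the climb itself. The calculation places the five in rising order of the barrier in electronic energy above the complex of the two partners at ωB97M-V/def2-TZVP//B3LYP-D3(BJ)/def2-SVP in the gas phase: the 3-furyl member, 36.7 kcal/mol, and the nitro member, 36.7 kcal/mol, and the trifluoromethyl member, 37.0 kcal/mol, and the cyclopropyl member, 37.2 kcal/mol, and the 2-furyl member, 37.4 kcal/mol, about the same. The spread comes out as a range of 0.7 kcal/mol between the lowest and the highest value of the barrier in electronic energy above the complex of the two partners at ωB97M-V/def2-TZVP//B3LYP-D3(BJ)/def2-SVP in the gas phase in the series.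

Next quantity: what does each member release on its way to the benzene ring and ethane? The computed values run in rising order of the reaction energy in electronic energy between the minima at the two ends of the path at ωB97M-V/def2-TZVP//B3LYP-D3(BJ)/def2-SVP in the gas phase: the 3-furyl member, -38.1 kcal/mol, and the cyclopropyl member, -37.9 kcal/mol, about the same; the 2-furyl member, -36.4 kcal/mol, and the trifluoromethyl member, -35.9 kcal/mol, and the nitro member, -35.7 kcal/mol, about the same.

Now go to the saddle point. A word on terms: by bond order is meant the Wiberg bond order in the IAO basis, by charge the IAO charge, at B3LYP-D3(BJ)/def2-SVP. How far have the four bonds come? The transition state is central in all five members.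

Begin with the member you have drawn, where the optimised structure has H7-C11 at 1.46 Å and H13-C12 at 1.46 Å and H7-C7 at 1.30 Å and C13-H13 at 1.30 Å at the transition state of the 3-furyl member. H13-C12 and H7-C11 are about equally far along at the transition state of the 3-furyl member, and at the transition state of the 3-furyl member, H7-C7 and C13-H13 are about equally far along.

Now turn to the group that binds through nitrogen, where you find H7-C11 at 1.46 Å and H13-C12 at 1.45 Å and H7-C7 at 1.28 Å and C13-H13 at 1.32 Å at the transition state of the nitro member. What about the two bonds that break? C13-H13 at the transition state of the nitro member, 1.32 Å, is longer than H7-C7, 1.28 Å, and C13-H13 and H7-C7 are about equally far along at the transition state of the nitro member.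

How do that same pair compare in the other members? H7-C7 at the transition state of the 2-furyl member, 1.29 Å, and C13-H13, 1.31 Å, are about the same; H7-C7 at the transition state of the cyclopropyl member, 1.30 Å, and C13-H13, 1.30 Å, are about the same. H7-C7 at the transition state of the trifluoromethyl member, 1.30 Å, and C13-H13, 1.31 Å, are about the same.

One more quantity remains, the charge on the atoms of ethene. Ask it of C11, the carbon that takes up H7. The computed values include -0.31 e on C11 at the transition state of the nitro member, -0.32 e on C11 at the transition state of the 2-furyl member and -0.32 e on C11 at the transition state of the trifluoromethyl member. The two members still open carry -0.33 e on C11 at the transition state of the cyclopropyl member and -0.33 e on C11 at the transition state of the 3-furyl member.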